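`CCC/[C:9](=[CH:5]/[CH:2]=[CH2:1])[CH:4]=[CH2:6]`

One new bond has to be made here, C1-C6, and nothing is broken outright. The other five changes are shifts of bond order along the carbon chain. The starting material is the triene `CCC/[C:9](=[CH:5]/[CH:2]=[CH2:1])[CH:4]=[CH2:6]`, and the product is the cyclohexadiene `CCC[C:9]1=[CH:4][CH2:6][CH2:1][CH:2]=[CH:5]1`.

Read the labels off the triene. C1 and C6 are the two terminal methylene carbons. The chain between them runs C1, C2, C5, C9, C4, C6, and C9 carries the propyl group. When C1-C6 closes, a six-membered ring results. In the drawn structures C1-C2 drops to a single bond, C5-C9 drops to a single bond, and C4-C6 drops to a single bond. In turn C2-C5 rises to a double bond and C9-C4 rises to a double bond. The propyl group is bonded to C9 on both sides of the arrow and takes no part in the bond changes.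

That leaves the questions a drawing cannot settle. Does the ring close in one go, or is there a stop on the way? Where on the path does the transition state lie? How long is C1-C6 as the energy goes up, and how long once the top has been passed? And how high is the top?

Two conventions are needed for what comes next. For the energies, the level is B3LYP-D3(BJ)/def2-SVP in the gas phase and the energies are given in electronic energy, unless something else is named; a barrier is counted from the minimum at the reactant end of the path. For the bonding, the bond orders are of Wiberg's kind, in the IAO basis.

On the number of stops, the path runs in one stage.

Now walk along the path from the triene end, and keep an eye on the gap between the two methylene carbons. On the reactant side, 25% into the stretch of the path in which the bonds change, the electronic energy at B3LYP-D3(BJ)/def2-SVP in the gas phase stands at 14.1 kcal/mol above the minimum at the reactant end of the path; C1-C6 is 2.48 Å long (bond order 0.19).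

The next thing to locate is the top itself. In the calculation the transition state comes at 45% of the stretch of the path in which the bonds change. As a verdict on its position, judged by how far the bond changes have come, the transition state is central. For the new bond itself, C1-C6 is half changed at 51% of the stretch of the path in which the bonds change.

Beyond the top, look again at the same two carbons and at the energy that goes with them. On the product side, 77% into the stretch of the path in which the bonds change, the electronic energy at B3LYP-D3(BJ)/def2-SVP in the gas phase stands at 3.8 kcal/mol above the minimum at the reactant end of the path; C1-C6 is 1.93 Å long (bond order 0.85).

What remains is the height of the top, which is the number a chemist planning this ring closure asks for. The path's own profile has a barrier in electronic energy above the minimum at the reactant end of the path at B3LYP-D3(BJ)/def2-SVP in the gas phase that comes to 17.8 kcal/mol. A single-point energy on the same geometries yields a barrier in electronic energy above the minimum at the reactant end of the path at ωB97M-V/def2-TZVP//B3LYP-D3(BJ)/def2-SVP in the gas phase that comes to 21.0 kcal/mol.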